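The question is which bonds change when this nitrophenyl-bearing ring gives up dihydrogen, and what the calculation gives for the step. In the reaction as drawn, `O=[N+]([O-])c1ccc([C:11]2=[CH:1][CH2:3][CH:9]=[CH:8][CH2:10]2)cc1>>O=[N+]([O-])c1ccc(-[c:11]2[cH:1][cH:3][cH:9][cH:8][cH:10]2)cc1.[H][H]`, the carbons that give up hydrogen are C3 and C10, each a ring methylene carbon, and a para-nitrophenyl group sits on C11, right beside C10. The step drawn here, read from left to right, is a loss of dihydrogen from a cyclohexa-1,4-diene to an arene.

The reactant, `O=[N+]([O-])c1ccc([C:11]2=[CH:1][CH2:3][CH:9]=[CH:8][CH2:10]2)cc1`, is a six-membered carbon ring with two double bonds as drawn, C1-C11 and C8-C9, tied by a single bond from C11 to a benzene ring that carries a nitro group at the para position. C3 stands between C1 and C9, and C10 stands between C8 and C11. C1, C8 and C9 each bear one hydrogen, while C11 bears the aryl group and has no hydrogen of its own. C3 and C10 lie opposite each other in the ring, with two carbons between them along either arc.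

Two molecules stand on the product side. One is dihydrogen, `[H][H]`, made of H3 and H10 joined by the one new bond, H3-H10. The bonds H3-C3 and C10-H10 are gone. The other product, `O=[N+]([O-])c1ccc(-[c:11]2[cH:1][cH:3][cH:9][cH:8][cH:10]2)cc1`, is para-nitrobiphenyl: the former diene ring is now a benzene ring, linked through C11 to the nitrophenyl ring, and C3 and C10 carry one hydrogen each.

Each reaction energy is taken between the separate, relaxed molecules of the two sides; all energies are electronic energies in the gas phase; the two levels differ in how the energy is computed, not in the structures: the geometries are those of B3LYP-D3(BJ)/def2-SVP. The reaction energy of this step is -2.7 kcal/mol at B3LYP/def2-SVP, -1.4 kcal/mol at B3LYP-D3(BJ)/def2-SVP; that is a shift of +1.3 kcal/mol. Within the class, over 117 counted steps, the shift has a median of +1.3 kcal/mol, eight of ten from +1.2 kcal/mol to +1.9 kcal/mol; this step, one of those counted, lies inside that span. With a further step of this class in hand, the estimate of the reaction energy at B3LYP-D3(BJ)/def2-SVP is the value at B3LYP/def2-SVP plus 1.3 kcal/mol, allowing 0.6 kcal/mol, as far as that span reaches from the median; the margin is on the shift between the two levels alone, not on how accurate either level is. Worked on this step, -2.7 kcal/mol plus 1.3 kcal/mol makes -1.4 kcal/mol: the value at B3LYP-D3(BJ)/def2-SVP, to the tenth.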